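Notes on this step, for later.

In `O=c1[cH:1][cH:4][cH:3][cH:9]o1`, C9 is bonded to the ring oxygen and C1 is bonded to the ring carbonyl carbon. In `C/[CH:7]=[CH:8]/C=O`, C7 bears a methyl group and C8 bears the aldehyde group. The full reaction as drawn: `O=c1o[cH:9][cH:3][cH:4][cH:1]1.C/[CH:7]=[CH:8]/C=O>>C[C@@H:7]1[C@@H:1]2C(=O)O[C@@H:9]([CH:3]=[CH:4]2)[C@H:8]1C=O`. C1-C7 and C9-C8 are the two new bonds. C7-C8 drops to a single bond and C4-C3 rises to a double bond. The step drawn here, read from left to right, is a Diels-Alder reaction of a 2-pyrone with an alkene. The transition state in these notes is the one with the aldehyde carbonyl group s-cis to the reacting C7-C8 double bond.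

What did the structures promise before any calculation? The forecaster reasoned that the ring would give up its delocalization on the way to the product. That sacrifice should cost energy at the transition state. The aldehyde group was expected to help by polarizing the alkene. The methyl group on C7 was expected to push back. The forecaster mistook C9 bonding to C8 for the less polarized matching, though this orientation in fact pairs the pyrone's nucleophilic end C1 with the electrophilic C7, and it expected the supposed mismatch to add to the cost. For the overall step, the forecaster reasoned that turning two pi bonds into two sigma bonds would pay strongly. It thought the bridged bicyclic product and the lost delocalization would temper that gain.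

So how high is the barrier, and which number do I mean by it? From here on, unless the sentence names something else, read every energy as electronic energy at ωB97M-V/def2-TZVP on geometries from B3LYP-D3(BJ)/def2-SVP in the gas phase and every barrier as measured from the separated molecules. The calculation gives a barrier that comes to 18.8 kcal/mol in electronic energy above the separated molecules at ωB97M-V/def2-TZVP//B3LYP-D3(BJ)/def2-SVP in the gas phase. The blind forecast of 24.0 kcal/mol for the barrier in electronic energy above the separated molecules at ωB97M-V/def2-TZVP//B3LYP-D3(BJ)/def2-SVP in the gas phase was 5.2 kcal/mol too high.

Now the kinds of energy, one at a time. Zero-point energy enters with a barrier that comes to 20.6 kcal/mol in electronic energy with zero-point energy above the separated molecules at ωB97M-V/def2-TZVP//B3LYP-D3(BJ)/def2-SVP in the gas phase. Enthalpy brings a barrier that comes to 19.7 kcal/mol in enthalpy above the separated molecules at ωB97M-V/def2-TZVP//B3LYP-D3(BJ)/def2-SVP in the gas phase. The free energy of activation is the free-energy difference between the saddle point and the separated molecules, the quantity that sets the rate. For this step the calculation has a barrier that comes to 34.3 kcal/mol in free energy (harmonic, 1 atm) above the separated molecules at ωB97M-V/def2-TZVP//B3LYP-D3(BJ)/def2-SVP in the gas phase. With the low-mode treatment and the standard state both changed, the step shows a barrier that comes to 32.6 kcal/mol in free energy (low modes after Grimme, 1 M) above the separated molecules at ωB97M-V/def2-TZVP//B3LYP-D3(BJ)/def2-SVP in the gas phase.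

Next, the functionals and basis sets. Level after level on the same structures (the saddle point and the minima on both sides, from B3LYP-D3(BJ)/def2-SVP), the barrier in electronic energy above the separated molecules in the gas phase reads 14.3 kcal/mol at B3LYP-D3(BJ)/def2-SVP, 15.9 kcal/mol at M06-2X/6-311+G(d,p), 19.9 kcal/mol at ωB97X-D/6-311+G(d,p), 22.0 kcal/mol at ωB97X-D/def2-TZVP and 18.8 kcal/mol at ωB97M-V/def2-TZVP.

Solvent models go last. At B3LYP-D3(BJ)/def2-SVP, in electronic energy, the SMD (solvation model based on density) continuum model of acetonitrile in place of the gas phase raises the barrier, counted from the separated molecules, by 1.5 kcal/mol. For the other solvent, at B3LYP-D3(BJ)/def2-SVP, in electronic energy, the SMD (solvation model based on density) continuum model of toluene in place of the gas phase raises the barrier, counted from the separated molecules, by 1.4 kcal/mol.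

Where does the step lead? The path closes with a reaction energy that comes to -20.6 kcal/mol in electronic energy between the minima at the two ends of the path at ωB97M-V/def2-TZVP//B3LYP-D3(BJ)/def2-SVP in the gas phase. The two sides show a reaction energy that comes to -26.2 kcal/mol in electronic energy between the separate, relaxed molecules of the two sides at ωB97M-V/def2-TZVP//B3LYP-D3(BJ)/def2-SVP in the gas phase. The blind forecast of -18.0 kcal/mol for the reaction energy in electronic energy between the separate, relaxed molecules of the two sides at ωB97M-V/def2-TZVP//B3LYP-D3(BJ)/def2-SVP in the gas phase was 8.2 kcal/mol too high.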